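Exam question: in the step `Cl[C:9]#[N+:4][O-:3].FC(F)(F)Oc1ccc([C:6]#[N:7])cc1>>FC(F)(F)Oc1ccc(-[c:6]2[o:3][n:4][c:9](Cl)[n:7]2)cc1`, which bonds change between which atoms, and what barrier does the calculation give for it?

Answer: chlorine is the one substituent on C9, the carbon of the nitrile oxide `[O-:3][N+:4]#[C:9]Cl`. C9 is triple-bonded to N4, N4 bears a formal positive charge, and O3, the terminal oxygen on N4, bears a formal negative charge. In the nitrile `[N:7]#[C:6]c1ccc(OC(F)(F)F)cc1`, C6 is triple-bonded to N7. C6 also carries a benzene ring, and on that ring, para to C6, stands a trifluoromethoxy group. N7 is the terminal atom of the nitrile and bears no substituent.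

The step drawn here, read from left to right, is a 1,3-dipolar cycloaddition of a nitrile oxide to a nitrile.

The ends of the nitrile oxide are C9 and O3, and the two atoms of the nitrile are N7 and C6. The reaction as drawn pairs C9 with N7 and O3 with C6. C9-N7 forms, O3-C6 forms, and these are the two new bonds of the step. No atom loses a neighbour as drawn. In the Kekulé drawing of the product, C9-N4 drops to a double bond, and N7-C6 likewise drops to a double bond. The carbon-chlorine bond, the benzene ring and the trifluoromethoxy group stand outside these changes. At the saddle point the reacting atoms C9, N4, O3, C6 and N7 form a ring of five atoms. New in the product is a five-membered oxadiazole ring with no formal charges, in which C9 bears the chlorine and C6 bears the substituted benzene ring.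

Geometries from B3LYP-D3(BJ)/def2-SVP; on them electronic energies in the gas phase, barriers from the separated molecules. -4.8 kcal/mol: by so much this step's barrier moves from B3LYP/def2-SVP, 11.3 kcal/mol, to B3LYP-D3(BJ)/def2-SVP, 6.5 kcal/mol. Eight of ten of the 63 steps of its class computed alike show a move between -5.7 kcal/mol and -4.2 kcal/mol, with a median of -4.9 kcal/mol: this step lies inside that span. What to allow for on a next step of this class computed alike: 0.8 kcal/mol around the barrier at B3LYP/def2-SVP with the class's median added, as in eight of ten or more of these steps. This step's own sum, 6.4 kcal/mol, misses its barrier at B3LYP-D3(BJ)/def2-SVP by 0.1 kcal/mol: within the allowance; with nothing added the two barriers lie 4.8 kcal/mol apart; this step is one of the 63 steps counted.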